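A forecaster saw the drawn structures, the bonds that change and what was asked. It saw no number of the calculation. The step before it was `Brc1cc2[c:8](oc(CC)c2C(c2cc(Br)c(c(Br)c2)O)=O)[cH:3][c:1]1[O:9][CH2:10][CH:4]=[CH2:2]>>c12[c:8](oc(CC)c1C(c1cc(c(O)c(c1)Br)Br)=O)[C@H:3]([CH2:2][CH:4]=[CH2:10])[C:1](=[O:9])C(=C2)Br`.

The change drawn is a Claisen rearrangement of an allyl aryl ether.

What do the structures show? In the reactant, O9 links C1 of the benzene ring to the allyl chain through C10, and the chain runs on through C4 to the terminal carbon C2. C3 is a ring carbon bearing hydrogen, bonded to C1 and to C8, and C8 also bears the furan oxygen. In the product, C2-C3 is a new bond and C10-O9 is lost. O9-C1 becomes a double bond, C4-C10 turns into a double bond, and C2-C4 drops to a single bond.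

How high should the barrier be? The forecaster reasoned that the cost lay mostly in the ring giving up its benzene character. It thought the new carbonyl group would repay only part of that cost. The forecaster argued that the fused furan ring would reduce that character slightly. It expected the furan oxygen to make C3 a better terminus. The forecaster judged that the bromine beside C1 would weaken the ether bond slightly. It expected the remote aroyl group to do little. From these points the forecaster guessed a single figure for the barrier.

How far should the two bonds have stretched at the transition state? The forecaster pictured the allyl fragment weakly bound at both ends. It expected C10-O9 to be strongly stretched. It also expected C2-C3 to be a little longer than C10-O9, since bond breaking should outrun bond making.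

What, then, are the energies?

The energies and geometries stem from a neural network potential, OrbMol v2.

Here, barriers start from the minimum on the reactant side, in gas-phase electronic energy, if nothing else is said.

The two sides of the step differ by a reaction energy of 5.1 kcal/mol from start to end of the path. The reactant faces a barrier that comes to 33.9 kcal/mol. The blind forecast of 35.0 kcal/mol for the barrier proved 1.1 kcal/mol too high. The barrier comes from a single initial conformer.

What do the bonds look like at the transition state? Bond orders are of Wiberg's kind, taken from GFN2-xTB. Around the ring carbons the computation gives O9-C1 with a bond order of 1.45 in the transition state, C1-C3 with a bond order of 1.20 and C3-C8 with a bond order of 1.23. The allyl chain shows C4-C10 with a bond order of 1.47 and C2-C4 with a bond order of 1.47. The two bonds drawn as changing come with C10-O9 with a bond order of 0.33 and C2-C3 with a bond order of 0.35.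

And their lengths? The ether bond appears as a C10-O9 distance of 1.44 Å at the path's start and a C10-O9 distance of 2.05 Å at the saddle. The forecast of 2.20 Å for C10-O9 was 0.15 Å too long.

The new carbon-carbon bond remains. The product has C2-C3 measuring 1.56 Å at the end of the path. The optimised saddle point shows C2-C3 at 2.16 Å at the saddle. The guess of 2.30 Å for C2-C3 turned out 0.14 Å too long. The potential stands in for ωB97M-V with def2-TZVPD. The energy of the saddle point was lowered by three tenths of a kcal/mol, a correction fitted to DFT on like steps.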